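Notes for later, beginning with what the forecaster thought on seeing this: `c1cc(c(Cl)cc1Cl)C(=O)/[CH:4]=[CH:9]/c1cnc(Cl)cc1.[CH:7]1=[CH:1][CH:3]=[CH:2]C1.FC(F)(F)c1cc(C(F)(F)F)cc(c1)NC(=S)Nc1cc(cc(c1)C(F)(F)F)C(F)(F)F>>[C@@H:7]12C[C@@H:2]([CH:3]=[CH:1]1)[C@@H:4](C(=O)c1ccc(cc1Cl)Cl)[C@@H:9]2c1cnc(cc1)Cl.c1(cc(C(F)(F)F)cc(NC(=S)Nc2cc(C(F)(F)F)cc(c2)C(F)(F)F)c1)C(F)(F)F`. The forecaster saw the structures, the changing bonds, the method and the questions, and no number. The forecaster reasoned that the diaryl thiourea comes through unchanged and acts on the ketone oxygen. It reasoned that this binding would make the enone a better electron acceptor.

The reaction is a Diels-Alder reaction of an unsaturated carbonyl compound with a thiourea beside it.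

In the drawing, C9-C7 and C4-C2 are the new bonds, the double bonds C4-C9, C7-C1 and C3-C2 become single, and the product has a double bond between C1 and C3.

The forecaster argued that the ketone polarises the alkene and makes the beta carbon C9 the more electrophilic end. That end should also carry the larger acceptor orbital coefficient. C9-C7 should therefore be the shorter forming bond at the saddle point, with C4-C2 the longer one. Negative charge would then spread into the bound carbonyl, and the binding should widen the gap between the two bonds. The forecaster judged that the chloropyridyl ring on C9 works against this to some degree. It expected a clearly asynchronous but concerted transition state.

For the barrier, the forecaster pictured a reference minimum with the diene lying against the aromatic rings and the thiourea bound to the ketone. Such a reference should remove the attraction that would lower a barrier counted from separated molecules. The cyclopentadiene should be a very reactive diene, held ready for reaction. The substrate should lose conjugation on reaction, and that should raise the barrier compared with simple vinyl ketones. Binding at the ketone should return part of that. The forecaster judged the balance of these effects and named one electronic barrier.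

Now the calculation. A neural network potential named OrbMol v2 yielded the geometries and energies. The potential approximates ωB97M-V/def2-TZVPD. A small network taught on related steps at the potential's target DFT level corrected geometries and energies alike. Note the convention: counting starts at the path's first minimum, with gas-phase electronic energy; at the reactant end the molecules form one complex.

Begin with the bond at the carbon that bears the chloropyridyl ring: the computation finds C9-C7 of length 2.06 Å at the saddle point. The forecast of 2.10 Å for C9-C7 was 0.04 Å too long. C4 carries the ketone. For its contact with C2, the optimised structure shows a C4-C2 distance of 2.38 Å at the transition state. The forecast of 2.50 Å for C4-C2 proved 0.12 Å too long. Side by side, C4-C2 in the transition state, 2.38 Å, is longer than C9-C7, 2.06 Å. For comparison, the finished ring bonds show a C9-C7 length of 1.57 Å at the end of the path and a C4-C2 distance of 1.56 Å at the end of the path.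

Next, how far the bonds have changed. The bond orders are Wiberg's, from GFN2-xTB. The two forming bonds show a C9-C7 bond order of 0.40 in the transition state and a C4-C2 bond order of 0.21. The old alkene bond comes in with a C4-C9 bond order of 1.38. Around the cyclopentadiene ring the values are a C7-C1 bond order of 1.40, a C1-C3 bond order of 1.40 and a C3-C2 bond order of 1.50.

Last, the energies. The step comes with a -19.5 kcal/mol reaction energy, between the path's two minima, with the products still together as one complex. The climb to the saddle point comes out as a barrier of 16.6 kcal/mol. The blind guess of 17.0 kcal/mol for the barrier lay 0.4 kcal/mol too high. The barrier counts from a single arrangement and conformer of the partners, and a lower one is not ruled out. Not drawn is a hydrogen bond at all three points, from a hydrogen on nitrogen of the diaryl thiourea to a carbonyl oxygen. The carbonyl group on the alkene lies under the diene (endo), and the other approach is not told here.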